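Let us put both partners on the board and read what is drawn. The first is `N#C[C:1]#[N+:4][O-:7]`: a cyano group sits on C1, C1 is triply bonded to N4, N4 carries the formal positive charge, and O7 at the end carries the negative one. The second is `O=C1C=CC(=O)[CH:8]=[C:5]1Br`: a six-membered ring with two carbonyl groups and two ring double bonds. One of those double bonds is C5-C8. C5 bears the bromine and stands next to one carbonyl carbon; C8 bears a hydrogen and stands next to the other carbonyl carbon.

Now the product, `N#C[C:1]1=[N:4][O:7][C@H:8]2C(=O)C=CC(=O)[C@@:5]12Br`. C1 is joined to C5 and O7 is joined to C8, so two bonds form: C1-C5 is a new bond and O7-C8 is a new bond. C1-N4 drops to a double bond, and C5-C8 drops to a single bond. The five atoms C1, N4, O7, C8 and C5 make up the new ring, which shares C5 and C8 with the old six-membered one. C5 ends up holding the bromine, a carbonyl carbon, C8 and C1.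

What do we want to know? How high is the barrier? Where on the path does the transition state lie? And how do the changes of the bonds spread along the path?

We need our conventions on the board: what follows is electronic energy at B3LYP-D3(BJ)/def2-SVP in the gas phase wherever nothing else is named, with each barrier counted from the complex of the two partners; and the bond orders are of Wiberg's kind, in the IAO basis.

We start at the reactant end and look at the two gaps that have to close, carbon to carbon and oxygen to carbon. In the calculation, 1% into the stretch of the path in which the bonds change, the electronic energy at B3LYP-D3(BJ)/def2-SVP in the gas phase stands at 9.6 kcal/mol above the complex of the two partners; C1-C5 is 2.57 Å long (bond order 0.05), O7-C8 is 2.50 Å long (0.05).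

Next we look for the top of the profile. According to the computed path, the transition state lies at 35% of the stretch of the path in which the bonds change. At that place the five reacting atoms form their ring, and we can look at the same two contacts again: 35% into the stretch of the path in which the bonds change, the electronic energy at B3LYP-D3(BJ)/def2-SVP in the gas phase stands at 18.2 kcal/mol above the complex of the two partners; C1-C5 is 2.16 Å long (bond order 0.32), O7-C8 is 2.23 Å long (0.25). With that position in view, judged by how far the bond changes have come, the transition state is early.

So how high is it? The path's own level gives a barrier of 18.2 kcal/mol in electronic energy above the complex of the two partners at B3LYP-D3(BJ)/def2-SVP in the gas phase. A single-point energy on the same geometry yields a barrier of 19.4 kcal/mol in electronic energy above the complex of the two partners at ωB97M-V/def2-TZVP//B3LYP-D3(BJ)/def2-SVP in the gas phase.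

Then the question of how the changes are spread. Here along the path the bonds change in one stage. For each new bond we can mark one place on the path: C1-C5 reaches half of its change at 47% of the stretch of the path in which the bonds change, and O7-C8 reaches half of its change at 55% of that stretch.

What remains is the product end, where we look once more at the two new ring bonds and at the energy. There, 100% into the stretch of the path in which the bonds change, the electronic energy at B3LYP-D3(BJ)/def2-SVP in the gas phase stands at 18.6 kcal/mol below the complex of the two partners; C1-C5 is 1.54 Å long (bond order 0.95), O7-C8 is 1.57 Å long (0.84).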